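`C/[N:2]=[N+:3](\C)[N-:8]c1ccc(Br)cc1.Cl[C:5]#[CH:7]`

The ring in which the bonds change at the saddle point has five atoms, N2, N3, N8, C7 and C5, and the step as drawn is `C/[N:2]=[N+:3](\C)[N-:8]c1ccc(Br)cc1.Cl[C:5]#[CH:7]>>C[N:2]1[N:3](C)[N:8](c2ccc(Br)cc2)[CH:7]=[C:5]1Cl`. As drawn, from left to right, this step is a 1,3-dipolar cycloaddition of an azimine to an alkyne. What has to be known before any energy is brought in? What is bonded to what. N2 and N3 each carry a methyl group, N3 bears the formal plus charge, and N8, with the formal minus charge, carries the bromophenyl group. C5 carries the chlorine and C7 the hydrogen. N2-C5 forms and N8-C7 forms, two new bonds. N2-N3 drops to a single bond, and C5-C7, drawn triple on the left, is drawn double on the right.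

Where do the energies come from? The saddle point and the minima on both sides were optimised at B3LYP-D3(BJ)/def2-SVP, and every other level here is a single point on those geometries. Three questions are open. How high is the barrier? How far apart in energy do the two sides lie? And how much does each number depend on the level, with these structures held as they are?

Barriers are counted from the separated molecules; unless something else is named they are given in electronic energy, in the gas phase, at B3LYP-D3(BJ)/def2-SVP. The climb to the saddle point comes out as a barrier of 7.6 kcal/mol in electronic energy above the separated molecules at B3LYP-D3(BJ)/def2-SVP in the gas phase. Between the two sides of the step, the calculation has a reaction energy of -71.6 kcal/mol in electronic energy between the separate, relaxed molecules of the two sides at B3LYP-D3(BJ)/def2-SVP in the gas phase.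

Can these numbers be trusted beyond one basis set? Take a change of basis set alone. The single points give a barrier of 7.0 kcal/mol in electronic energy above the separated molecules at B3LYP-D3(BJ)/6-31G(d)//B3LYP-D3(BJ)/def2-SVP in the gas phase. For the two sides of the step they give a reaction energy of -71.3 kcal/mol in electronic energy between the separate, relaxed molecules of the two sides at B3LYP-D3(BJ)/6-31G(d)//B3LYP-D3(BJ)/def2-SVP in the gas phase. In electronic energy in the gas phase, the change from B3LYP-D3(BJ)/def2-SVP to B3LYP-D3(BJ)/6-31G(d)//B3LYP-D3(BJ)/def2-SVP moves the barrier, counted from the separated molecules, by 0.6 kcal/mol, which counts as about the same.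

And what of a change of functional alone, on the basis set of the geometry's own level? Here the single points yield a barrier of 6.9 kcal/mol in electronic energy above the separated molecules at PBE0-D3(BJ)/def2-SVP//B3LYP-D3(BJ)/def2-SVP in the gas phase. The two sides of the step then stand at a reaction energy of -79.8 kcal/mol in electronic energy between the separate, relaxed molecules of the two sides at PBE0-D3(BJ)/def2-SVP//B3LYP-D3(BJ)/def2-SVP in the gas phase. In electronic energy in the gas phase, the change from B3LYP-D3(BJ)/def2-SVP to PBE0-D3(BJ)/def2-SVP//B3LYP-D3(BJ)/def2-SVP moves the barrier, counted from the separated molecules, by 0.7 kcal/mol, which counts as about the same.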